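`C[N+:3]([B-:8](F)(F)[CH2:5][C:4](c1c(F)c(F)c(F)c(F)c1F)=[CH2:9])=[CH2:7]>>C[N:3]([B:8](F)F)[CH2:7][CH2:9][C:4](c1c(F)c(F)c(F)c(F)c1F)=[CH2:5]`

`C[N+:3]([B-:8](F)(F)[CH2:5][C:4](c1ccco1)=[CH2:9])=[CH2:7]>>C[N:3]([B:8](F)F)[CH2:7][CH2:9][C:4](c1ccco1)=[CH2:5]`

As drawn, from left to right, either reaction is a transfer of the allyl group from boron to the imine carbon within the adduct of an allylborane with an imine, over a ring of six, giving an aminoborane.

What stays the same in both reactions is the whole working part of the molecule. Nitrogen N3 carries a methyl group, a double bond to the methylene carbon C7 and a bond to boron B8, with a formal plus charge on N3 and a formal minus charge on B8. Boron B8 also holds two fluorines and the methylene carbon C5. C5 is bonded to C4, and C4 has a double bond to the terminal methylene carbon C9. In the pentafluorophenyl member and the 2-furyl member alike, the new bond C9-C7 forms and the bond C5-B8 breaks. In the same step, N3-C7 drops to a single bond, C9-C4 drops to a single bond and C4-C5 rises to a double bond.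

The one thing changed is the group on C4. In the pentafluorophenyl member it is a benzene ring with five fluorines; in the 2-furyl member it is a five-membered ring of four carbons and one oxygen, joined through the carbon next to the oxygen. C4 itself makes no new bond to another atom and loses none. It stands next to C9, where the new bond closes, and next to C5, where the old bond is lost.

Each product is an uncharged aminoborane. N3 holds the methyl group, boron B8 with its two fluorines, and C7. A chain runs from C7 through C9 to C4, which now ends in the methylene carbon C5 and still carries its group.

Both kinds of energy are computed on one set of geometries, optimised at B3LYP-D3(BJ)/def2-SVP, with the harmonic frequencies from there; every barrier below is computed at B3LYP-D3(BJ)/def2-SVP in the gas phase; at 1.0 kcal/mol or less a gap counts as too close to call; for either member a barrier is the height above the reactant at its lowest located minimum; the free energies are for 298.15 K, each molecule taken as an ideal gas at 1 atm.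

In electronic energy the barrier is 7.1 kcal/mol for the pentafluorophenyl member and 3.3 kcal/mol for the 2-furyl member: the two lie 3.8 kcal/mol apart, and the 2-furyl member has the lower barrier.

The pentafluorophenyl member's barrier stands at 8.6 kcal/mol and the 2-furyl member's at 4.9 kcal/mol in free energy, a gap of 3.7 kcal/mol with the 2-furyl member as the lower.

The barriers move by +1.5 kcal/mol for the pentafluorophenyl member and by +1.6 kcal/mol for the 2-furyl member between electronic energy and free energy; taken as the 2-furyl member's barrier less the pentafluorophenyl member's, the gap is -3.8 kcal/mol in electronic energy and -3.7 kcal/mol in free energy, a move of 0.1 kcal/mol.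

Taking the counted pairs of the class together, 182 pairs of 134 reactions, the same change of the kind of energy moves a barrier by 1.6 kcal/mol in the median and a pair's gap by 0.3 kcal/mol, sizes without sign; eight of ten gaps move by 0.6 kcal/mol or less; taken over the 117 pairs whose gap is called in electronic energy: the same order in free energy in 106, the other order in none, too close to call in 11; this pair is one of those counted.

When a further pair of the class is taken up, what the gap is in electronic energy serves as the estimate in free energy, and eight of ten stay within 0.6 kcal/mol of that; the barriers themselves move at least twice as far: 1.6 kcal/mol in the median against 0.3 kcal/mol; what is counted is what the change of the kind of energy does to a pair's gap, not the error of the harmonic treatment.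

This pair's gap moves by 0.1 kcal/mol, within the allowance of 0.6 kcal/mol; the 2-furyl member has the lower barrier in electronic energy and in free energy alike: the order holds.

How often such an estimate holds was counted on some computed cases of the class; for further cases it may hold less often.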